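In `Cl[C:9]1=[CH:8][CH:5]=[CH:2]CC1.COC(=O)[C:3]#[C:7]C(F)(F)F>>COC(=O)[C:3]1=[C:7](C(F)(F)F)[C@:9]2(Cl)CC[C@H:2]1[CH:5]=[CH:8]2`, chlorine sits on C9, one end of the diene, and C9 also carries a ring methylene as its neighbour. The other end of the diene, C2, carries a hydrogen and has the second ring methylene beside it. The alkyne has an ester group on C3 and a trifluoromethyl group on C7. Two bonds form: C9-C7 joins the carbon with the chlorine to the carbon with the trifluoromethyl group, and C2-C3 joins the carbon with the hydrogen to the carbon with the ester group. Within the diene, C8-C5 rises to a double bond, and C9-C8 and C5-C2 each drop to a single bond. C7-C3, a triple bond on the left of the drawing, is a double bond in the product.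

The step drawn here, read from left to right, is a Diels-Alder reaction with an alkyne as the dienophile. Turning an acyl group about its bond to the alkyne carbon can give more than one saddle point, and only one of them is given here, so its barrier is not shown to be the lowest; in a check of twelve reactions of ester and ketone alkynes (b3lyp-d3bj with def2-svp, three starts each, one group turned) two or three were found, the next about as high as the lowest on ten.

At the saddle point the reacting atoms form a ring of six atoms. This saddle point and the minima on both sides were optimised at B3LYP-D3(BJ)/def2-SVP, and every other level here is a single point on those structures. How high is the barrier at the level of the optimisation, and what do the single points give? The level is B3LYP-D3(BJ)/def2-SVP in the gas phase, the energies are given in electronic energy and a barrier is counted from the separated molecules, unless something else is named. The optimisation level itself gives an 8.8 kcal/mol barrier in electronic energy above the separated molecules at B3LYP-D3(BJ)/def2-SVP in the gas phase. The first single point gives a 13.2 kcal/mol barrier in electronic energy above the separated molecules at B3LYP-D3(BJ)/def2-TZVP//B3LYP-D3(BJ)/def2-SVP in the gas phase. The second, with another functional and another basis set, gives a 16.3 kcal/mol barrier in electronic energy above the separated molecules at ωB97X-D/6-311+G(d,p)//B3LYP-D3(BJ)/def2-SVP in the gas phase.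

Now the overall step, from the two reactants to the product. The level of the optimisation gives a reaction energy that comes to -56.8 kcal/mol in electronic energy between the separate, relaxed molecules of the two sides at B3LYP-D3(BJ)/def2-SVP in the gas phase. The first single point gives a reaction energy that comes to -47.4 kcal/mol in electronic energy between the separate, relaxed molecules of the two sides at B3LYP-D3(BJ)/def2-TZVP//B3LYP-D3(BJ)/def2-SVP in the gas phase. The second gives a reaction energy that comes to -56.4 kcal/mol in electronic energy between the separate, relaxed molecules of the two sides at ωB97X-D/6-311+G(d,p)//B3LYP-D3(BJ)/def2-SVP in the gas phase.

How far does each single-point barrier lie from the barrier of the optimisation level? From B3LYP-D3(BJ)/def2-SVP to B3LYP-D3(BJ)/def2-TZVP//B3LYP-D3(BJ)/def2-SVP the barrier, counted from the separated molecules, rises by 4.4 kcal/mol; both barriers are in electronic energy in the gas phase. For the second single point, from B3LYP-D3(BJ)/def2-SVP to ωB97X-D/6-311+G(d,p)//B3LYP-D3(BJ)/def2-SVP the barrier, counted from the separated molecules, rises by 7.5 kcal/mol; both barriers are in electronic energy in the gas phase.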